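A: The forecaster saw the drawn structures and the bonds that change, and it saw no number of the calculation. Here is the reaction it saw: `O=S1(=O)O[C@@]23C[C@H]4C[C@H](C[C@H](C4)C[C@H]3[C@@H]1C[N:3](Cc1ccccc1)CCC[CH2:9][Br:6])C2>>[C@@H]12[C@@]3(C[C@H]4C[C@H](C[C@@H](C2)C4)C3)OS([C@H]1C[N+:3]1([CH2:9]CCC1)Cc1ccccc1)(=O)=O.[Br-:6]`

B: What does the drawing say?

A: As drawn, the step is a displacement of bromide by an amine of the same chain, which closes a ring.

B: Read the atoms for me.

A: In the reactant, N3 bears a benzyl group and a four-carbon chain, and the terminal carbon of that chain, C9, carries Br6. N3-C9 forms and C9-Br6 breaks. The cation of the product carries a new five-membered ring, and the anion is bromide.

B: Where did the forecaster look for the cost?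

A: The forecaster reasoned that a neutral molecule turning into a separated cation and anion should pay mainly for charge separation in the gas phase. It judged that the short tether would prevent a perfectly collinear approach of nitrogen, carbon and bromine. It also reasoned that the sulfonate ester and the benzyl group should lower the nucleophilicity of the nitrogen slightly.

B: Did it count anything on the other side?

A: The forecaster thought the primary carbon and the ring closure should help. It expected some electrostatic help from the nearby sulfonyl group. It also expected attraction between the bromide and the forming ammonium centre to help.

B: And the shape of the transition state?

A: The forecaster concluded that poorly stabilised charge in the gas phase should make the transition state late. It expected the carbon-bromine bond to be greatly stretched. It expected the nitrogen-carbon bond to be clearly longer than in the product but well developed.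

B: Now the calculation. What stands behind its numbers?

A: The origin of the energies and geometries is a neural network potential, OrbMol v2. The scale is gas-phase electronic energy, from the starting minimum.

B: How high is the climb?

A: The computation returns a 27.4 kcal/mol barrier. The blind forecast of 26.0 kcal/mol for the barrier was 1.4 kcal/mol too low. The path was traced from one starting conformer.

B: And the energy of the step as a whole?

A: The step has a reaction energy of -0.4 kcal/mol, between the two end minima, with the products together as an ion pair.

B: What do the two changing bonds look like at the saddle point?

A: Wiberg bond orders come from GFN2-xTB. The saddle point has a bond order of 0.30 for N3-C9 at the transition state and a bond order of 0.57 for C9-Br6. These bond orders put the transition state earlier than the forecaster expected.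

B: How long is the bond that breaks?

A: The optimised structures give a C9-Br6 length of 1.96 Å at the path's start and C9-Br6 at 2.48 Å at the saddle. The guess of 2.52 Å for C9-Br6 proved 0.04 Å too long.

B: And the new bond?

A: For that one the computed geometries have N3-C9 at 1.53 Å at the path's end and N3-C9 at 2.06 Å in the transition state. The forecast of 2.00 Å for N3-C9 proved 0.06 Å too short. The potential approximates ωB97M-V/def2-TZVPD.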